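`NC1=C[CH:2]=[N:6]C1O`

Start with what sits on and beside the reacting atoms, C2 and N6, in this step: `NC1=C[CH:2]=[N:6]C1O>>NC1=C[C-:2]=[NH+:6]C1O`. A hydrogen-nitrogen bond forms and a carbon-hydrogen bond breaks: this step and the other members of its class, steps that start from one molecule, taken from two public data sets and computed anew, share this pattern of bonds. The class takes in which changing bonds share an atom and leaves out all else in a structure; in size the members go up to 9 non-hydrogen atoms.

What is this molecule? It is a five-membered ring of four carbons and one nitrogen, N6, and it carries an amino group and a hydroxyl group on two neighbouring ring carbons. Which atoms flank the reacting pair? C2 is a ring carbon that bears H2 as its only hydrogen. It has a double bond to N6, and on its other side it is joined to a ring carbon with one hydrogen, which has a double bond to the carbon with the amino group. N6 bears no hydrogen in the reactant, and its second ring neighbour is the saturated carbon with the hydroxyl group. Which bonds change? C2-H2 breaks and N6-H2 forms, between two atoms that are directly bonded. At the saddle point the reacting atoms C2, N6 and H2 form a ring of three atoms. The reactant is drawn uncharged. In the product N6 bears the former H2 and a formal positive charge, and C2, now free of hydrogen, bears a formal negative charge.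

Counted from the minimum at the reactant end of the path: electronic energies, gas phase, geometries from B3LYP-D3(BJ)/def2-SVP throughout. At M06-2X/def2-TZVP this step's barrier is 75.8 kcal/mol, at ωB97M-V/def2-TZVP 74.9 kcal/mol: a move by -0.9 kcal/mol. In its class, 223 steps computed alike, the same change comes to -1.2 kcal/mol in the median and to between -2.5 kcal/mol and 0.0 kcal/mol in eight of ten: this step lies inside that span. The class moves by -1.2 kcal/mol in the median, by less than its allowance; on a single step the median may help or not; for a next step computed alike expect the barrier at ωB97M-V/def2-TZVP within 1.3 kcal/mol of its barrier at M06-2X/def2-TZVP plus the class's median: eight of ten or more of the counted steps lay inside. With nothing added this step's barrier at M06-2X/def2-TZVP lies 0.9 kcal/mol from the one at ωB97M-V/def2-TZVP; the class's median brings it to 74.6 kcal/mol, which is 0.3 kcal/mol off: within the allowance. This step is itself among the 223 steps counted.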